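Which bonds have to be made and broken in `Cc1ccc([C:4](=[O:2])/[CH:9]=[C:6](/C(F)(F)F)[O:8][SiH3:3])cc1>>Cc1ccc(/[C:4]([O:2][SiH3:3])=[CH:9]/[C:6](C(F)(F)F)=[O:8])cc1`? O2-Si3 has to form and O8-Si3 has to break. That is one bond to silicon made and one bond to silicon lost, and the silyl group ends up on the other oxygen.

What does that ask of the atoms in between? Start from the reactant, `Cc1ccc([C:4](=[O:2])/[CH:9]=[C:6](\[O:8][SiH3:3])C(F)(F)F)cc1`, and walk along the chain from one oxygen to the other: O8, C6, C9, C4, O2. O8 carries the silyl group and has a single bond to C6. C6 has a double bond to C9. C9 carries one hydrogen and has a single bond to C4, and C4 has a double bond to O2. One end of the chain is a silyl ether oxygen on a carbon-carbon double bond, and the other end is a ketone.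

Now take the silicon from O8 and hand it to O2. What must the bonds in between do? O2 now has a bond to silicon and a bond to C4, so O2-C4 drops to a single bond. O8 has lost silicon, so C6-O8 rises to a double bond. C4 needs a new partner for its double bond, so C4-C9 rises to a double bond, and C9-C6 drops to a single bond.

What do you have then? You have `Cc1ccc(/[C:4](=[CH:9]/[C:6](=[O:8])C(F)(F)F)[O:2][SiH3:3])cc1`. C4 carries the methylphenyl ring throughout, and C6 carries the trifluoromethyl group throughout. In the reactant the ketone carbon is C4, beside the ring. In the product the ketone carbon is C6, beside the trifluoromethyl group, and the silyl ether oxygen stands on C4. The two ends of the chain differ, and the step moves the silyl group from one to the other across a single saddle point.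

No structure was relaxed in a solvent: each number there rests on single points at the gas-phase geometries and is set against the gas phase; energies are electronic, at B3LYP-D3(BJ)/def2-SVP, the barrier counted from the minimum at the reactant end of the path; 0.5 kcal/mol or less counts as about the same.

The calculation puts a barrier of 5.8 kcal/mol in the gas phase on this silyl transfer.

For acetonitrile, the conductor-like model lowers the barrier by 1.1 kcal/mol; SMD lowers it by 1.4 kcal/mol.

For toluene, the conductor-like model lowers the barrier by 0.6 kcal/mol; SMD lowers it by 0.5 kcal/mol: the second counts as about the same as in the gas phase.

In the conductor-like model the barrier comes out about the same in acetonitrile and in toluene: 0.5 kcal/mol apart.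

Charges are IAO charges.

The labelled atoms are, as drawn, the silicon Si3, the oxygens O2 and O8, and the chain carbons C4, C9 and C6: at them O2-Si3 forms, O8-Si3 breaks, C4-C9 rises to a double bond, C6-O8 rises to a double bond, O2-C4 drops to a single bond, and C9-C6 drops to a single bond.

The labelled atoms bear about as much charge, whatever its sign, at the transition state as at the reactant end of the path.

Take 100 steps computed alike whose labelled atoms bear about as much charge, signs aside, at the transition state: acetonitrile in the conductor-like model lowers the barrier in 46 of them, leaves it about the same in 36 and raises it in 18; this step is among the 46 with the lower barrier; in SMD acetonitrile lowers this step's barrier.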